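The case starts with two small molecules. The molecule `CC[C:4]#[N+:2][N-:7]C` carries an ethyl group on C4 and a methyl group on N7, with N2 between them; as drawn, N2 has a formal positive charge and N7 a formal negative charge. The molecule `C/[CH:3]=[CH:8]\OC(F)(F)F` carries a methyl group on C3 and the trifluoromethoxy group on C8, and a double bond joins C3 and C8. The oxygen of that group stands directly on one of the two alkene carbons, and nothing of the kind stands on the other.

Two bonds form on each path, and a five-membered ring closes from N2, N7, C3, C4 and C8. The fork lies in which alkene carbon meets which end of the three-atom chain. The trifluoromethoxy-bearing carbon at nitrogen path is drawn as `CC[C:4]#[N+:2][N-:7]C.C/[CH:3]=[CH:8]\OC(F)(F)F>>CC[C:4]1=[N:2][N:7](C)[C@@H:8](OC(F)(F)F)[C@H:3]1C`; there C4-C3 and N7-C8 form. The trifluoromethoxy-bearing carbon at carbon path is drawn as `CC[C:4]#[N+:2][N-:7]C.C/[CH:3]=[CH:8]\OC(F)(F)F>>CC[C:4]1=[N:2][N:7](C)[C@@H:3](C)[C@H:8]1OC(F)(F)F`; there C4-C8 and N7-C3 form. On both paths C3-C8 drops to a single bond, and C4-N2 drops from a triple to a double bond.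

The forecaster reasoned that C4 would be the more strongly reacting terminus, with the frontier orbitals weighted toward it. It reasoned that the oxygen lone pair would polarise the alkene, with C3 as the nucleophilic end and C8 as the positive end. The forecaster thought that the fluorines would weaken this polarisation and would leave its direction unchanged. The forecaster expected that pairing C3 with C4 and C8 with N7 would give the better overlap and charge match, and that the trifluoromethoxy-bearing carbon at nitrogen path would have the lower barrier.

Unless something else is named, an energy here is an electronic energy at ωB97M-V/def2-TZVP on geometries from B3LYP-D3(BJ)/def2-SVP in the gas phase and a barrier is counted from the separated molecules. On the two barriers, the blind forecast that the trifluoromethoxy-bearing carbon at nitrogen path would have the lower barrier does not hold: the barrier in electronic energy above the separated molecules at ωB97M-V/def2-TZVP//B3LYP-D3(BJ)/def2-SVP in the gas phase on the trifluoromethoxy-bearing carbon at nitrogen path, 7.3 kcal/mol, and that on the trifluoromethoxy-bearing carbon at carbon path, 6.6 kcal/mol, are about the same. Set side by side, the barrier in electronic energy above the separated molecules at ωB97M-V/def2-TZVP//B3LYP-D3(BJ)/def2-SVP in the gas phase of the trifluoromethoxy-bearing carbon at carbon path and that of the trifluoromethoxy-bearing carbon at nitrogen path lie 0.7 kcal/mol apart, which counts as about the same. For the comparison of the two routes, the trifluoromethoxy-bearing carbon at carbon path and the trifluoromethoxy-bearing carbon at nitrogen path lie too close to name a winner.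

The geometries of the two saddle points remain to be read. At the transition state of each path the reacting atoms form a ring of five atoms. One optimised structure has lengths of 2.34 Å for C4-C3 and 2.37 Å for N7-C8 at the transition state of the trifluoromethoxy-bearing carbon at nitrogen path. The other has lengths of 2.32 Å for C4-C8 and 2.37 Å for N7-C3 at the transition state of the trifluoromethoxy-bearing carbon at carbon path.

Bond orders give a second measure of these structures. The bond orders are of Wiberg's kind, in the IAO basis, at B3LYP-D3(BJ)/def2-SVP. Read in those terms, the mean share of their change in bond order that the two forming bonds have made at the transition state of the trifluoromethoxy-bearing carbon at nitrogen path, 23%, and that at the transition state of the trifluoromethoxy-bearing carbon at carbon path, 24%, are about the same. The transition state is early in both paths. As for the balance between the two forming bonds, the synchronicity at the transition state of the trifluoromethoxy-bearing carbon at nitrogen path, 0.90, is smaller than that at the transition state of the trifluoromethoxy-bearing carbon at carbon path, 0.97. C4-C8 and N7-C3 are about equally far along at the transition state of the trifluoromethoxy-bearing carbon at carbon path.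

Beyond the saddle points stand the two products, `CC[C:4]1=[N:2][N:7](C)[C@@H:8](OC(F)(F)F)[C@H:3]1C` and `CC[C:4]1=[N:2][N:7](C)[C@@H:3](C)[C@H:8]1OC(F)(F)F`, which carry the trifluoromethoxy group on the ring carbon bonded to nitrogen and on the ring carbon bonded to C4, respectively. For these two rings, the reaction energy in electronic energy between the separate, relaxed molecules of the two sides at ωB97M-V/def2-TZVP//B3LYP-D3(BJ)/def2-SVP in the gas phase on the trifluoromethoxy-bearing carbon at carbon path, -71.2 kcal/mol, is higher than that on the trifluoromethoxy-bearing carbon at nitrogen path, -75.6 kcal/mol.

The method that supplied the geometries offers a second comparison of the barriers, in which the barrier in electronic energy above the separated molecules at B3LYP-D3(BJ)/def2-SVP in the gas phase on the trifluoromethoxy-bearing carbon at nitrogen path, 3.3 kcal/mol, and that on the trifluoromethoxy-bearing carbon at carbon path, 2.9 kcal/mol, are about the same.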